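What could the forecaster see? The drawn structures, the bonds that change, the method and the medium. What could it not see? Any number of the calculation. I start from the same place.

The reactant is `C[C@:6](C(F)(F)C(F)(F)F)([CH2:9][CH:4]=[CH2:2])[CH:3]=[CH2:1]`. The product is `C/[C:6](C(F)(F)C(F)(F)F)=[CH:3]\[CH2:1][CH2:2][CH:4]=[CH2:9]`. I walk along the chain: C1, C3, C6, C9, C4, C2. Six carbons, a double bond at each end of the chain. C6 carries four carbon groups: a methyl group, a pentafluoroethyl group, the vinyl arm through C3 and the allyl arm through C9. C1 and C2 are both terminal methylene carbons.

Now the bonds. C9-C6 breaks. C2-C1 forms. C6-C3 rises to a double bond. C4-C9 rises to a double bond. C3-C1 drops to a single bond. C2-C4 drops to a single bond. I commit to that bookkeeping and move on.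

How did the forecaster reason from here? The forecaster pictured a Cope rearrangement through a chair-like array of the six carbons. It reasoned that the groups on C6 decide the barrier. The forecaster thought that cutting C9-C6 would ease a packed quaternary centre. It reasoned that C6 would become part of an incipient allyl fragment, and that the methyl and fluoroalkyl groups would steady the partial radical character there. The forecaster concluded that the breaking bond should therefore be quite stretched. It expected C2-C1 to be only moderately formed at the same point. The forecaster argued that the product would gain a trisubstituted double bond, so the step should release energy. It inferred that the barrier should lie below that of an unsubstituted diene of this kind. Weighing an advanced cleavage against a slower bond formation, the transition state was expected to sit centrally on the path.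

Now the calculation. I begin with the shape. The reacting atoms form a ring of six atoms at the saddle point, a chair, and the path runs in one stage. The stationary point has a single imaginary frequency of 467i cm-1.

Next question: how long is the new bond there? The optimised structure has C2-C1 at 2.16 Å at the transition state. The forecast of 2.08 Å for C2-C1 was 0.08 Å too short, which counts as a hit.

Then the bond that goes. It stands in the same structure as C9-C6 at 2.14 Å. On this distance, the forecast of 2.20 Å for C9-C6 was 0.06 Å too long, which counts as a hit.

Lengths done. How far have the bonds come? I need a convention here: by bond order is meant the Wiberg bond order in the IAO basis, by charge the IAO charge, at B3LYP-D3(BJ)/def2-SVP. With that fixed, I find a bond order of 0.42 for C2-C1 at the transition state and a bond order of 0.43 for C9-C6. In terms of progress, C2-C1 stands at 42% of its change in bond order, and C9-C6 stands at 54% of its change in bond order. I also note that on average the two forming and breaking bonds stand at 48% of their change in bond order. As to where the saddle point sits, the blind forecast that the transition state would be central holds: this is a central transition state.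

The four bonds of the two allyl halves come next. On the side of C6 I read a bond order of 1.37 for C6-C3 at the transition state and a bond order of 1.49 for C3-C1. On the other side there are a bond order of 1.43 for C4-C9 and a bond order of 1.48 for C2-C4.

Energies remain. One convention before them: the level is ωB97M-V/def2-TZVP//B3LYP-D3(BJ)/def2-SVP in the gas phase and the energies are given in electronic energy, unless something else is named; a barrier is counted from the minimum at the reactant end of the path. Between the two ends the computation yields a reaction energy of -3.8 kcal/mol in electronic energy between the minima at the two ends of the path at ωB97M-V/def2-TZVP//B3LYP-D3(BJ)/def2-SVP in the gas phase. What is left is the height of the climb. It comes out as a 34.7 kcal/mol barrier in electronic energy above the minimum at the reactant end of the path at ωB97M-V/def2-TZVP//B3LYP-D3(BJ)/def2-SVP in the gas phase. For that height, the blind forecast of 29.0 kcal/mol for the barrier in electronic energy above the minimum at the reactant end of the path at ωB97M-V/def2-TZVP//B3LYP-D3(BJ)/def2-SVP in the gas phase was 5.7 kcal/mol too low.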